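The isopropyl member is drawn as `CC(C)/[CH:6]=[S+:2]/[O-:8].C[C:7]#[C:5]Br>>CC(C)[C@@H:6]1[S:2][O:8][C:7](C)=[C:5]1Br`, and the 1,3-dioxolan-2-yl member as `C1COC(/[CH:6]=[S+:2]/[O-:8])O1.C[C:7]#[C:5]Br>>C[C:7]1=[C:5](Br)[C@@H:6](C2OCCO2)[S:2][O:8]1`. One class holds both reactions shown: taken from left to right as drawn, either one is a 1,3-dipolar cycloaddition of a sulfine (a thiocarbonyl oxide) to an alkyne.

Both reactions share the same alkyne `C[C:7]#[C:5]Br`, in which C5 carries the bromine and C7 the methyl group, and both share the sulfine unit of C6, S2 and O8, with a formal positive charge on S2 and a formal negative charge on O8. Each left-hand side consists of two separate molecules, the sulfine and the alkyne; each right-hand side is one molecule, with a ring of five atoms running C6, S2, O8, C7, C5 and back to C6. Two bonds form, C6-C5 and O8-C7, and they close this ring. No pair of atoms bonded on the left-hand side is parted on the right-hand side: C6-S2 drops to a single bond, C5-C7, triple on the left-hand side, is a double bond on the right-hand side, and the two formal charges are gone. The one group that is changed is the substituent on C6: an isopropyl group in the isopropyl member, and in the 1,3-dioxolan-2-yl member a 1,3-dioxolan-2-yl group, itself a ring of five atoms with two oxygens. On both sides this group sits directly on C6, an atom whose bonds change: on the left-hand side at the sulfine carbon, on the right-hand side at the ring carbon between S2 and C5.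

Only the level changes; the reaction energies stay electronic and in the gas phase; lower means more negative or less positive, and a lower member is named only where the two differ by more than 1.0 kcal/mol; for both members the reaction energy is taken between the separate, relaxed molecules of the two sides, right-hand side less left-hand side; the four numbers rest on the structures optimised at B3LYP-D3(BJ)/def2-SVP. The isopropyl member has a reaction energy of -71.9 kcal/mol at B3LYP-D3(BJ)/def2-SVP, the 1,3-dioxolan-2-yl member one of -74.3 kcal/mol; the two differ by 2.4 kcal/mol, with the 1,3-dioxolan-2-yl member the lower. At B3LYP-D3(BJ)/def2-TZVP the isopropyl member shows a reaction energy of -53.1 kcal/mol, the 1,3-dioxolan-2-yl member one of -55.7 kcal/mol: the 1,3-dioxolan-2-yl member is lower in reaction energy by 2.6 kcal/mol. The difference, the 1,3-dioxolan-2-yl member's reaction energy less the isopropyl member's, is itself a reaction energy: that of a formal exchange, the 1,3-dioxolan-2-yl member's reaction run forwards and the isopropyl member's run backwards. As the level changes, the isopropyl member's reaction energy shifts by +18.8 kcal/mol, the 1,3-dioxolan-2-yl member's by +18.6 kcal/mol; the difference was -2.4 kcal/mol and becomes -2.6 kcal/mol: a change of 0.2 kcal/mol. In this class, where 566 pairs of 461 reactions are counted, a pair's difference changes by a median of 0.6 kcal/mol, against 18.9 kcal/mol for a reaction energy alone, both as sizes; in eight pairs out of ten the change is 1.3 kcal/mol or less; ranking is possible at B3LYP-D3(BJ)/def2-SVP for 435 pairs: at B3LYP-D3(BJ)/def2-TZVP the ranking comes out the same in 389, opposite in none, too close to call in 46; this pair is part of that count. In the case of one more pair from this class, the difference at B3LYP-D3(BJ)/def2-TZVP can be put equal to the one at B3LYP-D3(BJ)/def2-SVP, a rule that is off by 1.3 kcal/mol or less eight times out of ten; of the 435 ranked pairs the ranking survives in 389; single reaction energies are shifted at least twice as much, 18.9 kcal/mol against 0.6 kcal/mol in the median; whether either level is right in itself, these counts do not say. This pair's own difference changes by 0.2 kcal/mol between the two settings, within the rule's 1.3 kcal/mol; and the 1,3-dioxolan-2-yl member keeps the lower reaction energy from B3LYP-D3(BJ)/def2-SVP to B3LYP-D3(BJ)/def2-TZVP.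

How often such an estimate holds was counted on some computed cases of the class; for further cases it may hold less often.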